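`N[C-:6]1[NH+]=[N:7][NH:9][CH2:3]1`

A: One bond has to break, C3-N9, and that opens the ring. The reactant is `N[C-:6]1[NH+]=[N:7][NH:9][CH2:3]1`, the product `[H]/[N:9]=[N:7]\N[C:6](N)=[CH2:3]`.

B: Let me read the ring as drawn. It has five members. C6 bears the formal negative charge and an amino group outside the ring. Its ring neighbours are C3, a methylene carbon, and a protonated nitrogen with the formal positive charge. That nitrogen is double-bonded to N7, N7 is joined to N9, and N9 closes the ring at C3.

A: Yes. Once C3-N9 is lost, the chain is open. In the drawn product C6-C3 rises to a double bond, with C3 as a terminal methylene end. N7-N9 rises to a double bond as well, the bond between the protonated nitrogen and N7 drops to a single bond, and N9 keeps its hydrogen at the end of the chain. Both formal charges are gone in the product as drawn.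

B: No bond forms, then, and no hydrogen moves. The nitrogen between C6 and N7 keeps its hydrogen throughout.

A: Right. That leaves the questions. How high is the climb? Where on the way does the transition state lie? How long is the breaking bond there, and what is left of it at the product end?

B: Before any number, the conventions.

A: For energies, unless something else is named, an energy here is an electronic energy at B3LYP-D3(BJ)/def2-SVP in the gas phase, and a barrier is counted from the minimum at the reactant end of the path. For the bonding, the bond orders are of Wiberg's kind, in the IAO basis and the charges are IAO charges.

B: Is there any halt on the way, an intermediate with the ring opened in part?

A: In the calculation the path has a single stage.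

B: Then go to the top of the path. What I want to look at there is the separation of C3 and N9 and the bond order that remains between them.

A: At the top, 37% into the stretch of the path in which the bonds change, the electronic energy at B3LYP-D3(BJ)/def2-SVP in the gas phase stands at 28.3 kcal/mol above the minimum at the reactant end of the path; C3-N9 is 1.97 Å long (bond order 0.61).

B: And the place of the saddle point, judged by the bonds themselves?

A: Here judged by how far the bond changes have come, the transition state is early.

B: Where does the breaking bond reach its midpoint?

A: The computed bond orders say that C3-N9 is half changed at 44% of the stretch of the path in which the bonds change.

B: Now the height, stated as a barrier. I also want it from a second functional on the same geometry.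

A: The path's own level yields a 28.3 kcal/mol barrier in electronic energy above the minimum at the reactant end of the path at B3LYP-D3(BJ)/def2-SVP in the gas phase. The single-point energy on that geometry yields a 28.1 kcal/mol barrier in electronic energy above the minimum at the reactant end of the path at ωB97M-V/def2-TZVP//B3LYP-D3(BJ)/def2-SVP in the gas phase.

B: Then the far end. The things to look at there are the gap between the methylene carbon and the terminal nitrogen of the open chain, the bond order still counted between them, and where the energy stands against the ring we started from.

A: Close to the product end, 99% into the stretch of the path in which the bonds change, the electronic energy at B3LYP-D3(BJ)/def2-SVP in the gas phase stands at 0.3 kcal/mol below the minimum at the reactant end of the path; C3-N9 is 2.59 Å long (bond order 0.08).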